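`CC(=O)O/[CH:1]=[CH:4]/[O:2][CH2:5][CH:9]=[CH2:8]`

An acetoxy group sits on C1 and the ether oxygen O2 on C4, the two ends of one carbon-carbon double bond, and O2 carries an allyl chain of C5, C9 and C8: `CC(=O)O/[CH:1]=[CH:4]/[O:2][CH2:5][CH:9]=[CH2:8]>>CC(=O)O[C@@H:1]([CH2:8][CH:9]=[CH2:5])[CH:4]=[O:2]`. As drawn, from left to right, this step is a Claisen-type [3,3]-sigmatropic rearrangement of an allyl vinyl or allyl aryl ether, sulfide or amine.

What does the reactant hold at each reacting atom? C1 and C4 each bear one hydrogen, and the acetoxy group and O2 stand trans across the C1-C4 double bond as drawn. C5 is a methylene group between O2 and C9. C9 bears one hydrogen and is double-bonded to C8, a methylene end. The six reacting atoms lie in one open chain: C1, C4, O2, C5, C9, C8. The acetyl part of the acetoxy group lies outside that chain, and its oxygen stays on C1 in the product.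

Which bonds change? The two ends of the chain meet: C1-C8 forms, a new carbon-carbon bond. O2-C5 breaks, and the allyl chain is no longer attached to oxygen. C4-O2 rises to a double bond. C5-C9 rises to a double bond. C1-C4 drops to a single bond, and C9-C8 drops to a single bond.

What shape do the reacting atoms take? At the saddle point they form a ring of six atoms, a chair.

What is new in the product? It carries an aldehyde at C4 and a terminal alkene between C9 and C5. C1 now bears a hydrogen, the acetoxy group, C4 and C8, and is drawn as a stereocentre.

The geometries come from B3LYP-D3(BJ)/def2-SVP; the barriers, electronic energies in the gas phase, count from the reactant at its lowest located minimum. This step's barrier reads 23.7 kcal/mol at B3LYP-D3(BJ)/def2-SVP and 29.2 kcal/mol at ωB97M-V/def2-TZVP, a move by +5.5 kcal/mol. Over 2,091 steps of the class, computed alike, that change has a median of +6.1 kcal/mol; its middle eight tenths run from +4.8 kcal/mol to +7.6 kcal/mol: this step lies inside that span. What to allow for on a next step of this class computed alike: 1.5 kcal/mol around the barrier at B3LYP-D3(BJ)/def2-SVP with the class's median added, as in eight of ten or more of these steps. For this step the sum is 29.8 kcal/mol and the barrier at ωB97M-V/def2-TZVP 29.2 kcal/mol: 0.6 kcal/mol apart, within the allowance.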